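`FC(F)(F)c1ccc(-c2cn(-c3cc(-c4ccc(C5CCNC[CH2:2]5)cc4)cc(-c4nnn[nH]4)c3)nn2)cc1.O=C1c2ccccc2C(=O)[N:8]1[O:5]`

What does it take to bring H2 onto O5 in the step `FC(F)(F)c1ccc(-c2cn(-c3cc(-c4ccc(C5CCNC[CH2:2]5)cc4)cc(-c4nnn[nH]4)c3)nn2)cc1.O=C1c2ccccc2C(=O)[N:8]1[O:5]>>FC(F)(F)c1ccc(-c2cn(-c3cc(-c4ccc([C@@H]5CCNC[CH:2]5)cc4)cc(-c4nnn[nH]4)c3)nn2)cc1.O=C1c2ccccc2C(=O)[N:8]1[OH:5]`? Read left to right, the step is a hydrogen atom transfer to the phthalimide N-oxyl radical. Read from the drawing, one bond must break, C2-H2, and one must form, H2-O5.

C2 is a methylene carbon of the six-membered ring that holds one nitrogen atom. Its two neighbours in that ring are both carbons: one bears the benzene ring, and the other is bonded to the ring nitrogen. Neither the nitrogen nor the benzene ring is bonded to C2 itself. The triazole, the tetrazole and the trifluoromethyl group belong to other parts of the substrate.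

In the other partner, O5 is bonded to N8, and N8 stands between two carbonyl groups in a five-membered ring fused to a benzene ring. The phthalimide oxyl is drawn with its unpaired electron on O5. On the product side, O5 carries the former H2, and the unpaired electron is drawn on C2.

Two structural questions are open. Where does H2 stand between C2 and O5 in the transition state? And what happens to the length of N8-O5, a bond drawn single on both sides?

The bond to be broken measures C2-H2 at 1.09 Å at the reactant end, and the one to be made measures H2-O5 at 0.98 Å in the path's last minimum. H2 stands between C2 and O5 with lengths of 1.20 Å for H2-O5 and 1.34 Å for C2-H2 at the transition state. For the bond beside the reacting oxygen, the three structures give N8-O5 of length 1.25 Å at the path's reactant end, N8-O5 at 1.33 Å at the saddle and N8-O5 at 1.36 Å at the path's end.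

What remains is the energy: what does the step cost, and where do the products lie? Here the zero is the complex of both partners, in gas-phase free energy (298 K, 1 atm, low modes treated after Grimme). Both geometries and energies stem from a neural network potential, OrbMol v2. The potential approximates ωB97M-V/def2-TZVPD. Electronic energies were corrected by a small network taught on like steps at the potential's target DFT level. Removing H2 from C2 requires a 21.6 kcal/mol barrier. The step closes with a reaction energy of 15.3 kcal/mol, between the minima at either end, the products staying together as one complex. The barrier is counted from one conformer and arrangement of the partners, and a lower one may exist. The correction enters the electronic energy only, and the thermal terms are the potential's own.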